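Two bonds have to be made in `[Cl:8][C:7][Cl:9].COC(OC)[C:5]#[CH:3]>>COC(OC)[C:5]1=[CH:3][C@:7]1([Cl:8])[Cl:9]`: C7-C3 and C7-C5, both to the same carbon atom. Every atom of the two partners ends up in the product. The one drawn change of bond order lies in the alkyne, where C3-C5 drops to a double bond. The step drawn here, read from left to right, is an addition of a singlet carbene to an alkyne (a cyclopropene forms).

The carbene `[Cl:8][C:7][Cl:9]` is dichlorocarbene: C7 carries Cl8 and Cl9 and nothing else, two bonds in all, and no formal charge is drawn on any of its atoms. The alkyne `[CH:3]#[C:5]C(OC)OC` is a terminal one. C3 is its end carbon and bears a hydrogen. C5 is its inner carbon and bears the only substituent, a dimethyl acetal group: an unlabelled carbon with one hydrogen and two methoxy groups. The bonds of that carbon, to C5, to its hydrogen and to the two oxygen atoms, are drawn the same on both sides of the arrow, and so are the methyl groups on the oxygen atoms. No new bond reaches an oxygen atom or a chlorine atom, and both chlorine atoms stay on C7 as drawn.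

What is new in the product `COC(OC)[C:5]1=[CH:3][C:7]1([Cl:8])[Cl:9]` is a three-membered ring of C3, C5 and C7, with the double bond C3-C5 inside it and C7 now bearing four bonds, two of them to chlorine.

Geometries from B3LYP-D3(BJ)/def2-SVP; on them electronic energies in the gas phase, barriers from the complex of the two partners. At B3LYP-D3(BJ)/def2-SVP the saddle point lies 3.7 kcal/mol below the separated molecules and above the complex to which they first bind, 6.2 kcal/mol below them: the barriers here count from that complex. Keep basis-set superposition in mind: with a double-zeta basis, partners that sit close use each other's basis functions, so the complex and the saddle point both come out a few kcal/mol too low relative to the separated molecules. From B3LYP-D3(BJ)/def2-SVP to B3LYP-D3(BJ)/def2-TZVP this step's barrier goes from 2.5 kcal/mol to 2.9 kcal/mol: by +0.4 kcal/mol. In its class, 111 steps computed alike, the same change comes to +0.6 kcal/mol in the median and to between 0.0 kcal/mol and +1.1 kcal/mol in eight of ten: this step lies inside that span. A next step of this class computed alike: its barrier at B3LYP-D3(BJ)/def2-SVP plus the class's median, give or take 0.6 kcal/mol, is what to expect at B3LYP-D3(BJ)/def2-TZVP: it held in eight of ten or more of these steps. This step's own sum, 3.1 kcal/mol, misses its barrier at B3LYP-D3(BJ)/def2-TZVP by 0.2 kcal/mol: within the allowance; taken as it is, the barrier at B3LYP-D3(BJ)/def2-SVP misses that at B3LYP-D3(BJ)/def2-TZVP by 0.4 kcal/mol; this step is one of the 111 steps counted.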